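How much does the barrier for losing carbon dioxide from `O=[C:6]1[CH2:8][CH:9]=[C:2](c2ccccc2F)[CH2:1][O:7]1` depend on the level of theory?

Let us start with the bonds. Two bonds have to break, C8-C6 and C1-O7, and no pair of atoms that stand apart in the reactant becomes bonded. Read the ring as drawn: C6 carries the carbonyl oxygen and is bonded to C8 and O7. C8 is bonded to C9, C9 is double-bonded to C2, C2 carries the fluorophenyl group and is bonded to C1, and C1 is bonded to O7, which completes a six-membered ring. In the same step, C8-C9 rises to a double bond, C2-C1 rises to a double bond, O7-C6 rises to a double bond, and C9-C2 drops to a single bond. C6 leaves with both its oxygens as carbon dioxide, and C1, C2, C9 and C8 remain as the diene `[CH2:8]=[CH:9][C:2](=[CH2:1])c1ccccc1F`, with the fluorophenyl group still on C2.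

The step drawn here, read from left to right, is a retro-hetero-Diels-Alder loss of carbon dioxide from a 3,6-dihydro-2-pyranone to a diene.

The saddle point of this step and the minima on both sides were optimised at B3LYP-D3(BJ)/def2-SVP. Every other level here is a single point on those geometries. Three questions are open. How high is the barrier at the geometry's own level? How far from that value does each other level stand? And what reaction energy does each level give?

For the numbers, one convention applies: barriers are counted from the reactant at its lowest located minimum; unless something else is named they are given in electronic energy, in the gas phase, at B3LYP-D3(BJ)/def2-SVP.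

Take the shifts one functional after another, beginning with the level that keeps the functional of the geometry and changes the basis set: going from B3LYP-D3(BJ)/def2-SVP to B3LYP-D3(BJ)/6-31G(d)//B3LYP-D3(BJ)/def2-SVP, in electronic energy in the gas phase, moves the barrier, counted from the reactant at its lowest located minimum, by 1.0 kcal/mol, which counts as about the same. A change of functional comes next, with its two basis sets in turn: going from B3LYP-D3(BJ)/def2-SVP to M06-2X/6-311+G(d,p)//B3LYP-D3(BJ)/def2-SVP, in electronic energy in the gas phase, raises the barrier, counted from the reactant at its lowest located minimum, by 5.9 kcal/mol. With the second basis set, going from B3LYP-D3(BJ)/def2-SVP to M06-2X/6-31G(d)//B3LYP-D3(BJ)/def2-SVP, in electronic energy in the gas phase, raises the barrier, counted from the reactant at its lowest located minimum, by 8.8 kcal/mol. The remaining level closes the series: going from B3LYP-D3(BJ)/def2-SVP to PBE0-D3(BJ)/def2-TZVP//B3LYP-D3(BJ)/def2-SVP, in electronic energy in the gas phase, raises the barrier, counted from the reactant at its lowest located minimum, by 2.6 kcal/mol.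

Now the barriers themselves, in the same order of levels. With the saddle point and the minima on both sides kept as optimised at B3LYP-D3(BJ)/def2-SVP, the barrier in electronic energy above the reactant at its lowest located minimum in the gas phase comes to 41.4 kcal/mol at B3LYP-D3(BJ)/def2-SVP, 40.4 kcal/mol at B3LYP-D3(BJ)/6-31G(d), 47.3 kcal/mol at M06-2X/6-311+G(d,p), 50.3 kcal/mol at M06-2X/6-31G(d) and 44.0 kcal/mol at PBE0-D3(BJ)/def2-TZVP.

The reaction energies remain, for the step from the reactant to carbon dioxide and the diene. At the geometry's own level, the calculation gives a reaction energy of 4.3 kcal/mol in electronic energy between the separate, relaxed molecules of the two sides at B3LYP-D3(BJ)/def2-SVP in the gas phase. Keeping the order of levels, next comes a reaction energy of 5.6 kcal/mol in electronic energy between the separate, relaxed molecules of the two sides at B3LYP-D3(BJ)/6-31G(d)//B3LYP-D3(BJ)/def2-SVP in the gas phase. The change of functional brings a reaction energy of 3.6 kcal/mol in electronic energy between the separate, relaxed molecules of the two sides at M06-2X/6-311+G(d,p)//B3LYP-D3(BJ)/def2-SVP in the gas phase. Its second basis set brings a reaction energy of 10.1 kcal/mol in electronic energy between the separate, relaxed molecules of the two sides at M06-2X/6-31G(d)//B3LYP-D3(BJ)/def2-SVP in the gas phase. The series ends with a reaction energy of 6.3 kcal/mol in electronic energy between the separate, relaxed molecules of the two sides at PBE0-D3(BJ)/def2-TZVP//B3LYP-D3(BJ)/def2-SVP in the gas phase.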